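Which bonds have to be made and which have to be broken to turn the two molecules of `O=c1o[cH:6][c:1](C(F)(F)F)[cH:7][cH:3]1.COB(OC)[C:4]#[CH:9]>>COB(OC)[C:4]1=[CH:9][C@@H:3]2C(=O)O[C@H:6]1[C:1](C(F)(F)F)=[CH:7]2` into one?

The bonds to be made are C3-C9 and C6-C4, and no pair of atoms bonded on the left comes apart on the right. As drawn, from left to right, this step is a Diels-Alder reaction of a 2-pyrone with an alkyne.

The molecule with the ring is a cyclic ester: six ring atoms, five of them carbon and one oxygen, with a carbonyl group beside that oxygen. The ring oxygen sits at C6 and the carbonyl carbon at C3, and each of these two reacting atoms carries one hydrogen. C1, the direct ring neighbour of C6, bears the trifluoromethyl group. The other molecule is a terminal alkyne, with the dimethoxyboryl group on C4 and a hydrogen on C9.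

On the right stands a single bicyclic molecule. C9-C4, a triple bond on the left, is a double bond here, and it carries the dimethoxyboryl group on C4. C3-C7 drops to a single bond. C1-C6 drops to a single bond as well, and C7-C1 rises to a double bond. The new carbon ring has six members. C3 and C6 are now its bridgeheads, each a stereocentre with a configuration given in the drawing. The ester link spans them as one bridge, C9-C4 as another and C7-C1 as a further one.

Both reaction energies are differences between the separate, relaxed molecules of the two sides, product side less reactant side; in this class two molecules become one; the level is B3LYP-D3(BJ)/def2-SVP in the gas phase, for geometries and harmonic frequencies too; 298.15 K, every species an ideal gas at 1 atm. This step has an electronic reaction energy of -35.6 kcal/mol; in free energy it stands at -16.6 kcal/mol: a correction of +19.0 kcal/mol. The entropy term alone comes to +15.8 kcal/mol: the product is one molecule where two moved and turned freely, and that motion is now vibration; zero-point energy and thermal enthalpy make up the other +3.2 kcal/mol of the correction. Whatever the class, over 22,021 computed steps in which two molecules become one, the largest with 28 non-hydrogen atoms, the middle one of the corrections is +18.1 kcal/mol; four in five stay between +16.1 kcal/mol and +19.7 kcal/mol; for a similar step of a class not counted here: add 18.1 kcal/mol to its electronic reaction energy; margin 2.0 kcal/mol. The margin is too narrow for some kinds of joining, though, whose correction is only about 15 kcal/mol. Set apart as this class, 389 counted steps show a median correction of +18.1 kcal/mol, with +16.6 kcal/mol to +18.9 kcal/mol for four in five; this step lies over that range. The reaction energy in free energy of a further step of this class is estimated by its electronic reaction energy plus 18.1 kcal/mol, the margin being 1.5 kcal/mol, as far as that range reaches from the median; neither margin says how accurate a reaction energy is at this level: each measures the spread of the correction. On this step, by the count of molecules alone, -35.6 kcal/mol plus 18.1 kcal/mol gives -17.5 kcal/mol, 0.9 kcal/mol from the computed -16.6 kcal/mol: inside the count's margin of 2.0 kcal/mol. The class's rule on this step: -35.6 kcal/mol plus 18.1 kcal/mol gives -17.5 kcal/mol, 0.9 kcal/mol from the computed -16.6 kcal/mol, inside the class's margin of 1.5 kcal/mol; of the two rules neither lands nearer; since the class's margin is the longer side of the class's range, a step beyond the end nearer the median can still lie inside that margin.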